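Groups first, straight off the drawing, `[CH:1]#[N+:6][NH-:4].C[C:3](C)=[CH:5]C#N>>C[C:3]1(C)[NH:4][N:6]=[CH:1][C@H:5]1C#N`: the alkene carbon C3 carries two methyl groups and no hydrogen, its partner C5 carries one hydrogen and a cyano group, and the other molecule has one hydrogen on C1, one on N4, and no other substituent.

As drawn, from left to right, this step is a 1,3-dipolar cycloaddition of a nitrile imine to an alkene.

In `[CH:1]#[N+:6][NH-:4]` the chain runs C1, N6, N4. C1 is a terminal carbon triple-bonded to N6, N6 has the formal plus charge, and N4 has the formal minus charge. In `C[C:3](C)=[CH:5]C#N` the double bond is C5-C3. C3 has two carbon substituents, both methyl, while C5 has one, the cyano group, so the two alkene ends are distinct and the drawing has to say which end meets which. The labels settle that: C1 pairs with C5 and N4 pairs with C3. Two bonds form, C1-C5 and N4-C3. C1-N6 drops to a double bond, and C5-C3 drops to a single bond. N6-N4 is drawn single on both sides of the arrow. The cyano group and the two methyl groups take no part in the bond changes as drawn.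

The product `C[C:3]1(C)[NH:4][N:6]=[CH:1][C@H:5]1C#N` has a new five-membered ring made of C1, N6, N4, C3 and C5, and it carries no formal charges. C3 now bears N4 and its two methyl groups, N4 keeps its hydrogen, C1 keeps its hydrogen and is double-bonded to N6, and C5 bears C1, its hydrogen and the cyano group, with its configuration drawn as defined.

Barriers from the separated molecules, in electronic energy, in the gas phase, on geometries optimised at B3LYP-D3(BJ)/def2-SVP.

At M06-2X/def2-TZVP this step's barrier is 9.6 kcal/mol, at ωB97M-V/def2-TZVP 8.3 kcal/mol: a move by -1.3 kcal/mol.

Of its class 173 steps are computed alike: for them that move has a median of -1.2 kcal/mol, and eight of ten lie between -1.7 kcal/mol and -0.7 kcal/mol: this step lies inside that span.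

A next step of this class computed alike: its barrier at M06-2X/def2-TZVP plus the class's median, give or take 0.5 kcal/mol, is what to expect at ωB97M-V/def2-TZVP: it held in eight of ten or more of these steps.

On this step itself 9.6 kcal/mol with the median added gives 8.4 kcal/mol, 0.1 kcal/mol from the 8.3 kcal/mol at ωB97M-V/def2-TZVP: within that allowance; with nothing added the two barriers lie 1.3 kcal/mol apart; this step is one of the 173 steps counted.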